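`C[C:9](=[C:8]=N)[CH:3]=[C:5](C)C`

The bonds to be made and broken among C9, C8, C3 and C5 are read from the drawn reaction: `C[C:9](=[C:8]=N)[CH:3]=[C:5](C)C>>[H]/N=[C:8]1/[C:9]2(C)[CH:3]1[C:5]2(C)C`. What changes in this step is this: two carbon-carbon bonds form and two carbon-carbon double bonds become single bonds; the class of this step holds steps that start from one molecule, taken from a public data set and computed anew, that share one pattern of such changes with it. For the class it counts which bonds change and which of them share an atom, nothing else in the molecule; no member has more than 9 non-hydrogen atoms. The reactant holds no ring, and its reacting atoms form the unbranched chain C8, C9, C3, C5. At one end of this chain lies a ketenimine unit: C8 stands between a double bond to nitrogen, which carries one hydrogen, and a double bond to C9. C9 bears a methyl group and a single bond to C3. C3 carries one hydrogen and a double bond to C5, and C5 at the other end bears two methyl groups. Two new bonds link each end of the chain to an inner atom: C9-C5 forms between the methyl-bearing carbon and the dimethyl end, and C3-C8 forms between the methine carbon and the central carbon of the ketenimine. C9-C8 drops to a single bond, and C5-C3 drops to a single bond. The product is a bicyclobutane: two three-membered rings, C8-C9-C3 and C5-C9-C3, share the bond C9-C3. C8 is now a ring carbon with an exocyclic double bond to nitrogen, C9 a quaternary bridgehead with its methyl group, C3 a bridgehead with one hydrogen, and C5 a ring carbon with two methyl groups. Electronic energies in the gas phase, barriers from the minimum at the reactant end of the path; both levels on geometries from B3LYP-D3(BJ)/def2-SVP. At M06-2X/def2-TZVP this step's barrier is 59.8 kcal/mol, at ωB97M-V/def2-TZVP 61.3 kcal/mol: a move by +1.5 kcal/mol. That move has a median of -0.8 kcal/mol in its class (53 steps computed alike) and runs from -2.1 kcal/mol to +1.3 kcal/mol in eight of ten: this step lies over the upper end of that span. Here the allowance outweighs the class's median move, -0.8 kcal/mol; for a next step computed alike expect the barrier at ωB97M-V/def2-TZVP within 2.1 kcal/mol of its barrier at M06-2X/def2-TZVP plus the class's median: of the steps counted, eight of ten or more bear that out. Taken as it is, this step's barrier at M06-2X/def2-TZVP misses the one at ωB97M-V/def2-TZVP by 1.5 kcal/mol; adding the median gives 59.0 kcal/mol and leaves 2.3 kcal/mol: outside the allowance; on this step the median added makes the miss larger, not smaller. This step is one of the 53 steps counted.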